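In `[H]/N=N/[N:7]1[O:9][CH:4]1N` the atoms N7, O9 and C4 make up a three-membered ring. N7 carries the diazenyl chain outside the ring, and C4 carries one hydrogen and an amino group. O9 has no substituent beyond its two ring neighbours. In the product `[H]/N=N/[N:7]([O-:9])[CH:4]=[NH2+]` the ring is gone. O9 remains attached to N7 and is drawn with a negative formal charge, while the former amino nitrogen is drawn doubly bonded to C4 with a positive formal charge. Reading one structure against the other, a single bond has to go: C4-O9 breaks. No new bond is drawn, and the diazenyl chain appears unchanged on both sides. At the saddle point the reacting atoms form a ring of three atoms.

The saddle point and the minima on both sides were optimised at B3LYP-D3(BJ)/def2-SVP in the gas phase; every other level discussed below is a single point on those structures. What a review can show for this case is limited to these levels and this one saddle point. Two questions are open. How high is the barrier to opening the ring at each level? And by how much does the number differ between the geometry's own level and each of the others?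

A convention is needed for the energies: unless something else is named, an energy here is an electronic energy at B3LYP-D3(BJ)/def2-SVP in the gas phase, and a barrier is counted from the minimum at the reactant end of the path.

On the question of height, keeping the structures of the saddle point and of the minima on both sides as B3LYP-D3(BJ)/def2-SVP gave them, the barrier in electronic energy above the minimum at the reactant end of the path in the gas phase is 23.6 kcal/mol at B3LYP-D3(BJ)/def2-SVP, 32.2 kcal/mol at M06-2X/def2-TZVP and 30.1 kcal/mol at ωB97M-V/def2-TZVP.

The reaction energies form a separate matter. The geometry's own level yields a reaction energy of -10.9 kcal/mol in electronic energy between the minima at the two ends of the path at B3LYP-D3(BJ)/def2-SVP in the gas phase. Next comes a reaction energy of -4.3 kcal/mol in electronic energy between the minima at the two ends of the path at M06-2X/def2-TZVP//B3LYP-D3(BJ)/def2-SVP in the gas phase. The third entry is a reaction energy of -4.0 kcal/mol in electronic energy between the minima at the two ends of the path at ωB97M-V/def2-TZVP//B3LYP-D3(BJ)/def2-SVP in the gas phase.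

There remain the shifts in the barrier against the geometry's own level, taken in the same order of levels. For this saddle point, going from B3LYP-D3(BJ)/def2-SVP to M06-2X/def2-TZVP//B3LYP-D3(BJ)/def2-SVP, in electronic energy in the gas phase, raises the barrier, counted from the minimum at the reactant end of the path, by 8.6 kcal/mol. Likewise, going from B3LYP-D3(BJ)/def2-SVP to ωB97M-V/def2-TZVP//B3LYP-D3(BJ)/def2-SVP, in electronic energy in the gas phase, raises the barrier, counted from the minimum at the reactant end of the path, by 6.5 kcal/mol.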